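In `CC[C:9](C)=[C:8]=O.O=[C:2]=[CH:5]C(F)(F)F>>CC[C@:9]1(C)[C:8](=O)[C@@H:5](C(F)(F)F)[C:2]1=O`, C9-C2 and C8-C5 are the bonds to be made, and C9-C8 and C5-C2 are the double bonds to be given up.

As drawn, from left to right, this step is a [2+2] cycloaddition of two ketenes to a cyclobutane-1,3-dione.

What are the two molecules on the left? Each is a ketene, with a carbon-carbon double bond running into a carbonyl group. In the one, C8 is the central carbon, the one that carries oxygen, and C9 is the terminal carbon, which carries an ethyl group and a methyl group. In the other, C2 is the central carbon, and C5 is the terminal carbon, which carries a trifluoromethyl group and one hydrogen.

How do the two molecules join? Each new bond runs from the terminal carbon of one ketene to the central carbon of the other: C9 bonds to C2, and C5 bonds to C8. Two bonds form, and no pair of bonded atoms comes apart. C9-C8 drops to a single bond, and C5-C2 drops to a single bond.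

What stands on the right? One molecule stands there, with a four-membered ring made of carbon atoms alone. C8 and C2 are its two carbonyl carbons, opposite each other, and C9 and C5 are its other two. The product is drawn with a defined configuration at C9 and at C5, each now a stereocentre.

Energies, geometries and harmonic frequencies alike come from B3LYP-D3(BJ)/def2-SVP, gas phase; throughout this class two molecules become one; a reaction energy here is the product side's energy less the reactant side's, taken between the separate, relaxed molecules of the two sides; 298.15 K, every species an ideal gas at 1 atm.

This step's reaction energy: -30.6 kcal/mol in electronic energy, -13.6 kcal/mol in free energy; the correction is +17.0 kcal/mol.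

+14.6 kcal/mol is the entropy term by itself: two freely moving molecules have become one, which trades translation and rotation for vibration; beside the entropy term stands +2.4 kcal/mol of zero-point energy and thermal enthalpy.

For the 22,021 computed steps of whatever class in which two molecules become one, the largest with 28 non-hydrogen atoms, around a median of +18.1 kcal/mol, four in five of the corrections lie from +16.1 kcal/mol to +19.7 kcal/mol; a step of an unknown class can go by this: add 18.1 kcal/mol to its electronic reaction energy, give or take 2.0 kcal/mol. The margin is too narrow for some kinds of joining, though, whose correction is only about 15 kcal/mol.

For the 52 steps counted in this class alone the correction has a median of +16.6 kcal/mol and spans +15.8 kcal/mol to +17.3 kcal/mol in four cases of five; the step told here stands inside that range.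

With the class known, add 16.6 kcal/mol to a further step's electronic reaction energy to get the one in free energy, with a margin of 0.8 kcal/mol (how far that range reaches from its median); what the margin covers is the correction's spread, not the error of a reaction energy.

This step by the coarser rule: -12.5 kcal/mol, against -13.6 kcal/mol from the calculation, a gap of 1.1 kcal/mol, inside that rule's margin of 2.0 kcal/mol.

With the class known, -30.6 kcal/mol plus 16.6 kcal/mol comes to -14.0 kcal/mol, which leaves 0.4 kcal/mol to the computed -13.6 kcal/mol, inside the class's margin of 0.8 kcal/mol; of the two the class's rule lands nearer.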